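Note to self on this ring closure, structures only for now: `c1(ncc2n(c1-c1c(cc(cc1)Oc1c(C)c(OC[CH:8]=[CH2:7])[c:5]cn1)C)ccn2)C>>c1nc(Oc2cc(c(-c3c(ncc4nccn43)C)cc2)C)c(c2OC[CH:8][CH2:7][c:5]12)C`. C5 carries no hydrogen and no substituent as drawn, and it is the radical centre. Its ring neighbour bears the allyloxy group, and the next ring carbon along carries a methyl group. C7 is the terminal methylene of the allyl group, while C8 is the inner alkene carbon, bonded to the methylene next to oxygen. One bond forms, C7-C5, and C7-C8 becomes single. In the product C8 carries the radical. The new ring takes in the ether oxygen and its methylene.

As drawn, the step is an attack of an aryl radical on an allyl group that makes a six-membered ring.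

The forecaster reasoned that a sigma aryl radical is very reactive. The forecaster argued that swapping an alkene pi bond for a carbon-carbon sigma bond should be strongly exothermic, so the transition state should be early. Attack at an unsubstituted terminal carbon should be easy. The forecaster expected the short tether to add a cost to the barrier of an open addition. The forecaster concluded that the forming bond should be long at the saddle point, though the ring should pull it a little tighter.

How far apart are the two carbons being joined? The optimised structures show C7-C5 of length 2.31 Å at the saddle point and C7-C5 measuring 1.51 Å at the product end. The blind guess of 2.30 Å for C7-C5 in the transition state lay 0.01 Å too short. For the alkene bond they give C7-C8 of length 1.32 Å in the path's first minimum, C7-C8 measuring 1.34 Å at the saddle and C7-C8 measuring 1.48 Å in the path's last minimum.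

How high is the climb? Before any energy: the measure is gas-phase electronic energy, from the starting minimum. A neural network potential named OrbMol v2 gave both energies and geometries. The calculation puts this closure at an 8.2 kcal/mol barrier. The blind forecast of 7.0 kcal/mol for the barrier proved 1.2 kcal/mol too low. For the step as a whole there is a reaction energy of -40.1 kcal/mol, from one end of the path to the other. The barrier comes from one starting conformer. The potential approximates ωB97M-V/def2-TZVPD.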